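`CC(=O)[CH:3]=[N+:1]=[N-:7].c1coc(C[C:6]#[CH:4])n1`

Let us start with what stands on the board. C3 carries one hydrogen and an acetyl group, and it is bonded to N1, which is bonded in turn to the terminal nitrogen N7. On the alkyne, C4 is the open end and bears one hydrogen, while C6 bears a methylene group that leads to an oxazole ring. Written out, the step is `CC(=O)[CH:3]=[N+:1]=[N-:7].c1coc(C[C:6]#[CH:4])n1>>CC(=O)[C@H:3]1[N:1]=[N:7][CH:4]=[C:6]1Cc1ncco1`.

The step drawn here, read from left to right, is a 1,3-dipolar cycloaddition of a diazo compound to an alkyne.

Two bonds form, C3-C6 and N7-C4, and the product is a five-membered ring in which C3 is the one saturated carbon. C3-N1 drops to a single bond, and C6-C4 is drawn triple on the left and double on the right.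

What should such a pair do? The forecaster reasoned that the acetyl group would lower the frontier orbitals of the dipole. The forecaster judged the alkyne a plain partner, and it reasoned that this would keep the barrier from being low. It argued that the alkyne would have to bend and the dipole would have to lose its linearity as two sigma bonds form. The forecaster reasoned that the step would trade a pi bond of the alkyne and a pi component of the dipole for two new sigma bonds. It expected a strongly exothermic result.

Now we need a convention for the numbers. Unless something else is named, barriers are counted from the separated molecules and given in electronic energy, in the gas phase, at ωB97M-V/def2-TZVP//B3LYP-D3(BJ)/def2-SVP.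

On that footing, the calculation finds a barrier of 16.9 kcal/mol at ωB97M-V/def2-TZVP//B3LYP-D3(BJ)/def2-SVP in the gas phase, in electronic energy, above the separated molecules. The blind forecast of 22.0 kcal/mol for the barrier in electronic energy above the separated molecules at ωB97M-V/def2-TZVP//B3LYP-D3(BJ)/def2-SVP in the gas phase came out 5.1 kcal/mol too high.

Let us walk through the kinds of energy at this same saddle point. With zero-point energy included, we come to a barrier of 18.0 kcal/mol at ωB97M-V/def2-TZVP//B3LYP-D3(BJ)/def2-SVP in the gas phase, in electronic energy with zero-point energy, above the separated molecules.

The enthalpy of activation is the enthalpy of the saddle point minus that of the separated molecules: the electronic difference with zero-point energy, thermal energy and pressure-volume work counted in.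

On the board, that entry reads as a barrier of 17.4 kcal/mol at ωB97M-V/def2-TZVP//B3LYP-D3(BJ)/def2-SVP in the gas phase, in enthalpy, above the separated molecules. Turning to free energy, the harmonic treatment gives a barrier of 30.7 kcal/mol at ωB97M-V/def2-TZVP//B3LYP-D3(BJ)/def2-SVP in the gas phase, in free energy (harmonic, 1 atm), above the separated molecules. A different treatment of the low modes brings us to a barrier of 31.6 kcal/mol at ωB97M-V/def2-TZVP//B3LYP-D3(BJ)/def2-SVP in the gas phase, in free energy (low modes after Grimme, 1 atm), above the separated molecules. The standard state comes next, and the harmonic treatment now gives a barrier of 28.8 kcal/mol at ωB97M-V/def2-TZVP//B3LYP-D3(BJ)/def2-SVP in the gas phase, in free energy (harmonic, 1 M), above the separated molecules. Keeping that standard state and taking the low-mode treatment again, we arrive at a barrier of 29.7 kcal/mol at ωB97M-V/def2-TZVP//B3LYP-D3(BJ)/def2-SVP in the gas phase, in free energy (low modes after Grimme, 1 M), above the separated molecules.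

Where does the step lead?

The path shows a reaction energy of -45.8 kcal/mol at ωB97M-V/def2-TZVP//B3LYP-D3(BJ)/def2-SVP in the gas phase, in electronic energy, between the minima at the two ends of the path. We also write a reaction energy of -40.9 kcal/mol at B3LYP-D3(BJ)/def2-SVP in the gas phase, in electronic energy, between the minima at the two ends of the path. The step carries a reaction energy of -52.6 kcal/mol at ωB97M-V/def2-TZVP//B3LYP-D3(BJ)/def2-SVP in the gas phase, in electronic energy, between the separate, relaxed molecules of the two sides. The blind forecast of -46.0 kcal/mol for the reaction energy in electronic energy between the separate, relaxed molecules of the two sides at ωB97M-V/def2-TZVP//B3LYP-D3(BJ)/def2-SVP in the gas phase came out 6.6 kcal/mol too high.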